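Let us put the two molecules on the board and read them as drawn. One is `CC/[CH:9]=[N+:2](/C)[O-:3]`: C9 carries an ethyl group and one hydrogen, N2 carries a methyl group and the positive formal charge, and O3 carries the negative formal charge. The other is `FC(F)(F)C[C:8]#[CH:4]`: C4 is a bare terminal carbon, and C8 carries the trifluoroethyl arm, which places the trifluoromethyl group one carbon away from the triple bond.

The reacting ends are C9 and O3 on one side, C4 and C8 on the other, and we can join them in two ways. C8 is the substituted carbon, and it can end up bonded to carbon or to oxygen. The substituted carbon at carbon path is drawn `CC/[CH:9]=[N+:2](/C)[O-:3].FC(F)(F)C[C:8]#[CH:4]>>CC[C@H:9]1[N:2](C)[O:3][CH:4]=[C:8]1CC(F)(F)F`. There C9-C8 forms and O3-C4 forms. The substituted carbon at oxygen path is drawn `CC/[CH:9]=[N+:2](/C)[O-:3].FC(F)(F)C[C:8]#[CH:4]>>CC[C@H:9]1[N:2](C)[O:3][C:8](CC(F)(F)F)=[CH:4]1`. There C9-C4 forms and O3-C8 forms. On both paths C9-N2 drops to a single bond and C4-C8 drops from a triple to a double bond. Each path ends in a ring of five atoms, `CC[C@@H]1C(CC(F)(F)F)=CON1C` on one and `CC[C@@H]1C=C(CC(F)(F)F)ON1C` on the other.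

What would one expect from these structures alone? The forecaster reasoned that C9 would have the larger orbital coefficient on its side and that C4 would have the larger one on the other. Orbital matching should then pair C9 with C4 and leave O3 to bond to C8. The forecaster argued that the same orientation would keep the ethyl group and the trifluoroethyl arm apart, whereas the rival path would bring them together at a forming bond. The fluorines were thought to pull only weakly through the bonds. The forecaster judged that this pull would be too small to overturn the other two effects. The forecaster expected that the substituted carbon at oxygen path would have the lower barrier. The forecaster guessed a size for the gap as well.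

Now for the energies: what follows is electronic energy at ωB97M-V/def2-TZVP on geometries from B3LYP-D3(BJ)/def2-SVP in the gas phase, with each barrier counted from the separated molecules, wherever nothing else is named. The blind forecast that the substituted carbon at oxygen path would have the lower barrier holds: the barrier in electronic energy above the separated molecules at ωB97M-V/def2-TZVP//B3LYP-D3(BJ)/def2-SVP in the gas phase on the substituted carbon at carbon path, 13.5 kcal/mol, is higher than that on the substituted carbon at oxygen path, 11.5 kcal/mol. On the size of the gap, the blind forecast of 2.5 kcal/mol for the gap by which the substituted carbon at oxygen path would lie below the other, both barriers taken in electronic energy above the separated molecules at ωB97M-V/def2-TZVP//B3LYP-D3(BJ)/def2-SVP in the gas phase, came out 0.5 kcal/mol too large, which counts as a hit.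

Let us go to the transition states themselves, and fix our terms for bonds and charges: by bond order is meant the Wiberg bond order in the IAO basis, by charge the IAO charge, at B3LYP-D3(BJ)/def2-SVP. At both transition states the reacting atoms form a ring of five atoms. We write on the board C9-C8 at 2.23 Å and O3-C4 at 2.08 Å at the transition state of the substituted carbon at carbon path. How far has each new bond come on that path? C9-C8 and O3-C4 are about equally far along at the transition state of the substituted carbon at carbon path. On the other branch we write C9-C4 at 2.19 Å and O3-C8 at 2.16 Å at the transition state of the substituted carbon at oxygen path. Where do these saddle points lie along their paths? The transition state is early in both paths.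

Now we set the two paths side by side. The substituted carbon at oxygen path is favoured over the substituted carbon at carbon path, of the paths computed. In the calculation, the barrier in electronic energy above the separated molecules at ωB97M-V/def2-TZVP//B3LYP-D3(BJ)/def2-SVP in the gas phase of the substituted carbon at carbon path lies 2.0 kcal/mol above that of the substituted carbon at oxygen path.

What do the charges look like at the two saddle points? We begin with the oxygen: the charge on O3 at the transition state of the substituted carbon at oxygen path, -0.46 e, is more negative than that at the transition state of the substituted carbon at carbon path, -0.43 e. At the carbon of the other end, the charge on C9 at the transition state of the substituted carbon at oxygen path, -0.02 e, and that at the transition state of the substituted carbon at carbon path, -0.03 e, are about the same. On the two carbons of the former triple bond we read a charge of -0.27 e on C4 at the transition state of the substituted carbon at oxygen path beside a charge of 0.01 e on C8. Across from these we write a charge of -0.12 e on C8 at the transition state of the substituted carbon at carbon path beside a charge of -0.14 e on C4.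

At the product end of each path, the reaction energy in electronic energy between the separate, relaxed molecules of the two sides at ωB97M-V/def2-TZVP//B3LYP-D3(BJ)/def2-SVP in the gas phase on the substituted carbon at oxygen path, -51.3 kcal/mol, and that on the substituted carbon at carbon path, -51.0 kcal/mol, are about the same. To finish, we put one more pair of barriers on the board: the barrier in electronic energy above the separated molecules at B3LYP-D3(BJ)/def2-SVP in the gas phase on the substituted carbon at oxygen path, 7.0 kcal/mol, and that on the substituted carbon at carbon path, 8.0 kcal/mol, are about the same.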